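The ring of atoms in which the bonds change can be read from the reaction as drawn: `C[N-:4][N+:3]#[C:2]C(F)(F)F.C/[CH:7]=[CH:6]/CO>>C[N:4]1[N:3]=[C:2](C(F)(F)F)[C@H:7](C)[C@H:6]1CO`. The step drawn here, read from left to right, is a 1,3-dipolar cycloaddition of a nitrile imine to an alkene.

The nitrile imine `C[N-:4][N+:3]#[C:2]C(F)(F)F` offers a chain of three reacting atoms: C2, N3 and N4. N4 stands at one end of this chain, with the formal negative charge and a methyl group. N3 stands in the middle, with the formal positive charge and no substituent. C2 stands at the other end, joined to N3 by a triple bond as drawn, and it carries a trifluoromethyl group. The alkene `C/[CH:7]=[CH:6]/CO` offers two reacting atoms, C6 and C7, joined by a double bond. C7 carries a methyl group and a hydrogen. C6 carries a hydrogen and a hydroxymethyl group, so the hydroxyl oxygen stands two bonds from C6. As drawn, the methyl group and the hydroxymethyl group lie trans across the double bond.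

Two bonds form in this step. C2-C7 forms between the carbon end of the chain and the alkene carbon with the methyl group. N4-C6 forms between the nitrogen end of the chain and the alkene carbon with the hydroxymethyl group. C2-N3 drops to a double bond, and C7-C6 drops to a single bond. N3 and N4 are linked by a single bond in both drawn structures. No atom leaves either molecule, and the two formal charges are absent from the drawn product.

At the saddle point, the reacting atoms C2, N3, N4, C6 and C7 form a ring of five atoms.

The product `C[N:4]1[N:3]=[C:2](C(F)(F)F)[C@H:7](C)[C@H:6]1CO` contains a ring of five atoms as drawn. In it, C2 keeps the trifluoromethyl group and is bonded to C7 and, by a double bond, to N3. N4 keeps its methyl group and is bonded to N3 and C6. C7 and C6 are drawn as stereocentres, each with its hydrogen and with the methyl group and the hydroxymethyl group in place.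

Counted from the complex of the two partners, the energies are electronic, at B3LYP-D3(BJ)/def2-SVP in the gas phase; how far a bond has come is measured by the share made of its change in Wiberg bond order from end to end of the path. The step has a barrier of 8.0 kcal/mol and a reaction energy of -60.8 kcal/mol. The saddle point in numbers: C2-C7 2.21 Å (bond order 0.27) and N4-C6 2.71 Å (bond order 0.15). 22%: so far, on the mean, the two forming bonds have come at the saddle point; over 273 steps of the class, computed alike, the median is 23%, and the middle eight tenths run from 19% to 26%: this step lies inside that span. Halved at the median of their reaction energies, -56.0 kcal/mol, these steps show a median of 22% at the saddle points of the more downhill half and of 25% in the other half: in this class the bonds have come less far at the saddle points of the more downhill steps; this step is of the more downhill half. Three classes, computed alike and ordered by their median reaction energies, each with that median and, behind it, the median of how far the bonds have come at its saddle points: this step's class, 273 steps: -56.0 kcal/mol, 23%; a [3,3]-sigmatropic rearrangement of an allylic imidate to an amide (the Overman type), 90 steps: -19.1 kcal/mol, 45%; an ester pyrolysis (syn elimination of an acid from a carboxylic or carbonic ester), 54 steps: +9.6 kcal/mol, 53%. Within 4 points of the median of this step's class: there lie eight of ten or more of its steps, and so much a next step of the class has to allow for; less far the more downhill that next step is.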